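Student: In `C[N+:3](=[CH2:1])[N-:6]C(=O)C(F)(F)F.FC(F)C[C:9]#[CH:2]>>C[N:3]1[CH2:1][CH:2]=[C:9](CC(F)F)[N:6]1C(=O)C(F)(F)F`, which bonds change, and how does the energy run along the way?

Tutor: Let us take it slowly and begin with the bonds. C1-C2 and N6-C9 are the two new bonds, and each joins one molecule to the other. C1-N3, drawn double in `C[N+:3](=[CH2:1])[N-:6]C(=O)C(F)(F)F`, drops to a single bond. C2-C9 is drawn triple in `FC(F)C[C:9]#[CH:2]` and double in `C[N:3]1[CH2:1][CH:2]=[C:9](CC(F)F)[N:6]1C(=O)C(F)(F)F`.

Now read the atoms off the drawing. In the first molecule, C1 is a methylene carbon bonded to N3, and N3 carries a methyl group and the formal positive charge. N3 is also bonded to N6, which carries the formal negative charge and the trifluoroacetyl group. In the second molecule, C2 is the terminal carbon with its hydrogen, and C9 carries the chain that ends in the two fluorine atoms. So C1 meets the terminal carbon C2, and N6 meets the substituted carbon C9. The two nitrogen atoms stay bonded to each other, so they stand side by side in the new ring. The product holds a five-membered ring.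

As drawn, from left to right, this step is a 1,3-dipolar cycloaddition of an azomethine imine to an alkyne.

The drawing leaves several matters open, and we will take each one as the path reaches it. Two conventions come in here. Unless something else is named, an energy here is an electronic energy at B3LYP-D3(BJ)/def2-SVP in the gas phase and a barrier is counted from the complex of the two partners. Bond orders are Wiberg bond orders in the IAO basis.

Keep your eye on C1 with C2 and on N6 with C9: the point at 3% of the stretch of the path in which the bonds change has an electronic energy at B3LYP-D3(BJ)/def2-SVP in the gas phase of 6.7 kcal/mol above the complex of the two partners, with 2.52 Å for C1-C2 (bond order 0.09), 2.79 Å for N6-C9 (0.04).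

Where does the transition state lie? The transition state lies at 26% of the stretch of the path in which the bonds change.

How far have the two forming bonds come there? The two forming bonds have made 28% of their change in bond order at the transition state, on average: by that measure (under 40% early, over 60% late) it is early; where it lies on the way, in per cent of the stretch, is another measure.

How high is that barrier? The climb comes out as a 12.8 kcal/mol barrier in electronic energy above the complex of the two partners at B3LYP-D3(BJ)/def2-SVP in the gas phase. Beside it stands a 16.1 kcal/mol barrier in electronic energy above the complex of the two partners at ωB97M-V/def2-TZVP//B3LYP-D3(BJ)/def2-SVP in the gas phase.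

Do C1-C2 and N6-C9 change together or one after the other? Along the path N6-C9 lags behind C1-C2. C1-C2 has made half of its change by 31% of the stretch of the path in which the bonds change, and N6-C9 has made half of its change by 60% of that stretch. The path has a single stage.

Now return to the same four atoms, C1, C2, N6 and C9: the point at 49% of the stretch of the path in which the bonds change has an electronic energy at B3LYP-D3(BJ)/def2-SVP in the gas phase of 1.8 kcal/mol above the complex of the two partners, with 1.62 Å for C1-C2 (bond order 0.86), 2.34 Å for N6-C9 (0.38).

From the point at 49% of that stretch the energy has 47.2 kcal/mol yet to fall to the minimum at the product end of the path. The calculation finds a reaction energy of -45.4 kcal/mol in electronic energy between the minima at the two ends of the path at B3LYP-D3(BJ)/def2-SVP in the gas phase.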